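From the drawing `C/[C:9](=[CH:3]/[C:2](c1cccc(C#N)c1)=[O:6])[O:7][SiH3:1]>>C[C:9](/[CH:3]=[C:2](/c1cccc(C#N)c1)[O:6][SiH3:1])=[O:7]` the forecaster thought at once of silicon passing between two oxygens in a single move. The step drawn here, read from left to right, is a 1,5-shift of a silyl group between the two oxygens of a silyl enol ether of a 1,3-dicarbonyl compound. As drawn, O7 carries the silyl group and is bonded to C9, which also bears the methyl group. O6 is the carbonyl oxygen on C2, and C2 also bears an aryl ring with a cyano group on it. C3 joins C2 to C9. Reading across the arrow, O6-Si1 forms and O7-Si1 breaks. C9-O7 rises to a double bond and O6-C2 drops to a single bond. In the chain, C2-C3 rises to a double bond and C3-C9 drops to a single bond.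

The forecaster pictured silicon bound to both oxygens at once at the top of the climb. It thought the backbone would hold the two oxygens close. It reasoned that the step should cost less than an intermolecular substitution at silicon, and that the small silyl group should add no cost on the way to five-coordinate silicon. For the position of the transition state, the forecaster looked to the two ends of the step. It reasoned that a carbonyl conjugated with the aryl ring would be the better arrangement, and that the product would trade this for a simple methyl ketone. It also reasoned that the cyano group would make O6 a weaker donor toward silicon than O7, so the move onto O6 should be slightly uphill. The forecaster inferred that such a step would have a transition state displaced toward the product. The forecaster concluded that the transition state would be late, with O6-Si1 already shorter than O7-Si1 and both stretched past a normal silicon-oxygen single bond.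

Now the calculation, beginning with the geometry. Silicon starts on O7, with O7-Si1 at 1.73 Å at the reactant end of the path. It ends on O6, with O6-Si1 at 1.73 Å at the product end of the path. Between these two structures lies a saddle point with a single imaginary frequency of 261i cm-1. On the receiving side the optimised structure has O6-Si1 at 1.90 Å at the transition state. The forecast of 1.92 Å for O6-Si1 is 0.02 Å longer than the calculated value and counts as a hit. On the departing side it has O7-Si1 at 1.89 Å. The forecast of 1.98 Å for O7-Si1 is 0.09 Å longer than the calculated value and counts as a hit.

The next question is how high the climb is. Barriers are counted from the minimum at the reactant end of the path; unless something else is named they are given in free energy (harmonic, 1 M), in the gas phase, at B3LYP-D3(BJ)/def2-SVP. Two continuum media give a first feel for the effect of the surroundings. Going from the gas phase to the SMD (solvation model based on density) continuum model of acetonitrile at B3LYP-D3(BJ)/def2-SVP, in electronic energy, lowers the barrier, counted from the reactant at its lowest located minimum, by 1.6 kcal/mol. Going from the gas phase to the SMD (solvation model based on density) continuum model of toluene at B3LYP-D3(BJ)/def2-SVP, in electronic energy, moves the barrier, counted from the reactant at its lowest located minimum, by 0.7 kcal/mol, which counts as about the same. A first check on the height itself comes as a barrier of 6.2 kcal/mol in free energy (harmonic, 1 M) above the minimum at the reactant end of the path at ωB97X-D/def2-SVP//B3LYP-D3(BJ)/def2-SVP in the gas phase. A second check comes as a barrier of 6.2 kcal/mol in free energy (harmonic, 1 M) above the minimum at the reactant end of the path at ωB97X-D/def2-TZVP//B3LYP-D3(BJ)/def2-SVP in the gas phase. A third comes as a barrier of 7.1 kcal/mol in free energy (harmonic, 1 M) above the minimum at the reactant end of the path at ωB97X-D/6-311+G(d,p)//B3LYP-D3(BJ)/def2-SVP in the gas phase. The reference figure is a barrier of 5.8 kcal/mol in free energy (harmonic, 1 M) above the minimum at the reactant end of the path at B3LYP-D3(BJ)/def2-SVP in the gas phase. The blind forecast of 18.0 kcal/mol for the barrier in free energy (harmonic, 1 M) above the minimum at the reactant end of the path at B3LYP-D3(BJ)/def2-SVP in the gas phase lies 12.2 kcal/mol over the calculated value. For the step as a whole the calculation has a reaction energy in free energy (harmonic, 1 M) between the minima at the two ends of the path at B3LYP-D3(BJ)/def2-SVP in the gas phase that comes to 0.8 kcal/mol.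

What remains is how far the bonds have come at the top of the climb. The bond orders are of Wiberg's kind, in the IAO basis and the charges are IAO charges. Along the chain the optimised structure has C2-C3 with a bond order of 1.34 at the transition state and C3-C9 with a bond order of 1.35. Around the two oxygens it has O6-C2 with a bond order of 1.37 and C9-O7 with a bond order of 1.39. The two bonds to silicon stand as O6-Si1 with a bond order of 0.47 and O7-Si1 with a bond order of 0.48. O6-Si1 stands at 60% of its change in bond order. O7-Si1 stands at 40% of its change in bond order. The two forming and breaking bonds have made 50% of their change in bond order on average. The same structure has a synchronicity of 0.80 at the transition state. The blind forecast that the transition state would be late does not hold: this is a central transition state.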